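`C[C:7]#[CH:5].c1coc(O[BH:3]Oc2ccco2)c1`

Two bonds have to be made, C5-B3 and C7-H3, and one has to be broken, B3-H3, in `C[C:7]#[CH:5].c1coc(O[BH:3]Oc2ccco2)c1>>C/[CH:7]=[CH:5]/[B:3](Oc1ccco1)Oc1ccco1`. As drawn, from left to right, this step is a hydroboration of an alkyne by a free monomeric borane, boron and hydrogen adding to one side over four centres.

What are the two molecules? The alkyne `[CH:5]#[C:7]C` is propyne, a chain of three carbons. Its triple bond joins C5 and C7. C5 is the terminal carbon and carries one hydrogen. C7 is the inner carbon and carries the methyl group.

And the borane `[BH:3](Oc1ccco1)Oc1ccco1`? B3 has three neighbours, H3 and two oxygen atoms, and bears no formal charge. Each of these oxygen atoms leads on to a furan ring, a five-membered ring of four carbons and one oxygen. The link is made at the ring carbon next to the ring oxygen, and the two groups on boron are identical as drawn.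

Which alkyne carbon takes which atom of the borane? B3 goes to C5, the terminal carbon, and H3 goes to C7, the carbon with the methyl group.

What is new in the product `C/[CH:7]=[CH:5]/[B:3](Oc1ccco1)Oc1ccco1`? C5 now bears B3 beside its hydrogen, and C7 bears the former H3 beside the methyl group. C5-C7, the triple bond of the alkyne, is drawn as a double bond, and the drawing places B3 and the methyl group trans across it. B3 now has C5 as its third neighbour in the place of H3.

Barriers from the separated molecules, in electronic energy, in the gas phase, on geometries optimised at B3LYP-D3(BJ)/def2-SVP. Between B3LYP-D3(BJ)/def2-SVP and B3LYP-D3(BJ)/def2-TZVP this step's barrier moves by +5.6 kcal/mol: from 18.3 kcal/mol to 23.9 kcal/mol. That move has a median of +4.9 kcal/mol in its class (126 steps computed alike) and runs from +3.5 kcal/mol to +6.2 kcal/mol in eight of ten: this step lies inside that span. The B3LYP-D3(BJ)/def2-TZVP barrier of a next step computed alike is estimated from its B3LYP-D3(BJ)/def2-SVP barrier by adding the class's median, and 1.4 kcal/mol is the allowance: eight of ten or more of the steps counted came within the allowance. With nothing added this step's barriers at B3LYP-D3(BJ)/def2-SVP and at B3LYP-D3(BJ)/def2-TZVP lie 5.6 kcal/mol apart; the sum with the median, 23.2 kcal/mol, is 0.7 kcal/mol off, within the allowance. The 126 steps counted include this step.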